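When this small chain of carbon, nitrogen and sulfur meets an alkene with two methyl groups at one end, which way round does it add?

Start with what the two paths share. Both begin from the same pair of molecules, `C[C:1]#[N+:8][S-:6]` and `C[C:9](C)=[CH:4]CC#N`. The chain has a methyl group on C1, a triple bond from C1 to N8, and S6 on N8, with a formal plus on N8 and a formal minus on S6. The alkene has two methyl groups on C9, a double bond from C9 to C4, and on C4 one hydrogen and a methylene carrying the cyano group. Two bonds form on each path. Each product holds a five-membered ring. On both paths C4-C9 drops to a single bond, and C1-N8, drawn triple in the reactant, is drawn double in the ring.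

The fork lies in the pairing of the ends. The path named methyl-bearing carbon at sulfur is `C[C:1]#[N+:8][S-:6].C[C:9](C)=[CH:4]CC#N>>C[C:1]1=[N:8][S:6][C:9](C)(C)[C@@H:4]1CC#N`: C1-C4 forms and S6-C9 forms. Its product, `CC1=NSC(C)(C)[C@@H]1CC#N`, has the two methyl groups on the ring carbon joined to sulfur. The path named methyl-bearing carbon at carbon is `C[C:1]#[N+:8][S-:6].C[C:9](C)=[CH:4]CC#N>>C[C:1]1=[N:8][S:6][C@H:4](CC#N)[C:9]1(C)C`: C1-C9 forms and S6-C4 forms. Its product, `C[C:1]1=[N:8][S:6][C@H:4](CC#N)[C:9]1(C)C`, has the side chain on the ring carbon joined to sulfur, and C9 with its two methyl groups stands between C4 and C1.

That leaves three questions. How far have the new bonds come at each transition state? How high is each barrier? And in what do the two transition states differ?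

Take the new bonds. By bond order is meant the Wiberg bond order in the IAO basis, by charge the IAO charge, at B3LYP-D3(BJ)/def2-SVP. C1-C4 has made 31% of its change in bond order at the transition state of the methyl-bearing carbon at sulfur path, and S6-C9 has made 28% of its change in bond order. On the rival pairing, C1-C9 has made 30% of its change in bond order at the transition state of the methyl-bearing carbon at carbon path, and S6-C4 has made 28% of its change in bond order. As for the place of these saddle points along the way, the transition state is early in both paths.

Now the heights. Unless something else is named, an energy here is an electronic energy at ωB97M-V/def2-TZVP on geometries from B3LYP-D3(BJ)/def2-SVP in the gas phase, and a barrier is counted from the separated molecules. Setting the two paths side by side, from the methyl-bearing carbon at carbon path to the methyl-bearing carbon at sulfur path the barrier in electronic energy above the separated molecules at ωB97M-V/def2-TZVP//B3LYP-D3(BJ)/def2-SVP in the gas phase goes down by 1.3 kcal/mol, from 12.2 kcal/mol to 10.9 kcal/mol. On these barriers, the methyl-bearing carbon at sulfur path is favoured over the methyl-bearing carbon at carbon path, of the paths computed.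

What separates the two transition states? Begin with the atoms of the chain. At its carbon end, the charge on C1 at the transition state of the methyl-bearing carbon at carbon path, 0.11 e, and that at the transition state of the methyl-bearing carbon at sulfur path, 0.12 e, are about the same. At its sulfur end, the charge on S6 at the transition state of the methyl-bearing carbon at sulfur path, -0.02 e, is more negative than that at the transition state of the methyl-bearing carbon at carbon path, 0.01 e. Then come the two carbons of the alkene. One transition state shows a charge of -0.18 e on C4 at the transition state of the methyl-bearing carbon at sulfur path beside a charge of 0.06 e on C9. The other shows a charge of -0.13 e on C4 at the transition state of the methyl-bearing carbon at carbon path beside a charge of 0.00 e on C9.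

How do the two ring products compare in energy? In the calculation, the reaction energy in electronic energy between the separate, relaxed molecules of the two sides at ωB97M-V/def2-TZVP//B3LYP-D3(BJ)/def2-SVP in the gas phase on the methyl-bearing carbon at carbon path, -49.2 kcal/mol, and that on the methyl-bearing carbon at sulfur path, -48.9 kcal/mol, are about the same.

One further pair of barriers remains to set beside the gap above: the barrier in electronic energy above the separated molecules at B3LYP-D3(BJ)/def2-SVP in the gas phase on the methyl-bearing carbon at carbon path, 7.2 kcal/mol, is higher than that on the methyl-bearing carbon at sulfur path, 5.7 kcal/mol.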